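The bonds at issue in `C[C:10]1=[C:4](c2ncco2)[C:8](=[O:6])[C:7](=[O:2])[O:9]1>>C[C:10]([C:4](c1ncco1)=[C:8]=[O:6])=[O:9].[C-:7]#[O+:2]` are O9-C7 and C7-C8, and both have to break. The step drawn here, read from left to right, is a loss of carbon monoxide from a furan-2,3-dione to an alpha-oxoketene.

The reactant's core is a five-membered ring made up of O9, C7, C8, C4 and C10. O9 is its only ring oxygen, C7 and C8 are adjacent carbonyl carbons bearing O2 and O6, and C4-C10 is drawn as the ring's carbon-carbon double bond. Breaking O9-C7 opens this ring, and breaking C7-C8 detaches C7 from the carbon skeleton, with O2 still bonded to it. These two atoms make up one product, carbon monoxide. It is drawn with a triple bond between C7 and O2, where the reactant has a double bond, and with a formal negative charge on C7 and a formal positive charge on O2. The other product's core is an open chain. In it, O9-C10 rises to a double bond, which makes C10 a ketone carbon, and C4-C10 drops to a single bond. C8-C4 rises to a double bond, and C8 is the central carbon of the ketene unit. No bond forms between atoms that are unbonded in the reactant. C10 carries a methyl group, and C4 carries an oxazole ring, attached through the carbon between that ring's nitrogen and oxygen.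

Throughout this class one molecule becomes two; a reaction energy here is the product side's energy less the reactant side's, taken between the separate, relaxed molecules of the two sides; geometries, harmonic frequencies and energies are all computed at B3LYP-D3(BJ)/def2-SVP in the gas phase; free energies are for ideal gases at 298.15 K, each species at 1 atm. This step's reaction energy: 24.6 kcal/mol in electronic energy, 9.0 kcal/mol in free energy; the correction is -15.6 kcal/mol. The entropy term alone comes to -12.9 kcal/mol: two molecules move and turn freely where one did, and what was vibration is now free motion; the remaining -2.7 kcal/mol of the correction comes from zero-point energy and thermal enthalpy. Over all 8,144 computed steps in which one molecule becomes two, whatever their class, none larger than 24 non-hydrogen atoms, the middle one of the corrections is -15.1 kcal/mol; four in five stay between -17.1 kcal/mol and -13.3 kcal/mol; for a step whose class is not counted, that gives: electronic reaction energy less 15.1 kcal/mol, margin 2.0 kcal/mol. That margin comes from the steps counted, most of which lose a small molecule, and does not hold for every class: many steps that split a molecule take off about 18 kcal/mol. Counting this class alone, 350 steps give a median correction of -15.7 kcal/mol, four in five between -16.2 kcal/mol and -14.9 kcal/mol; this step lies inside that range. For a further step of the class: take 15.7 kcal/mol off its electronic reaction energy to obtain the one in free energy; margin 0.8 kcal/mol (how far that range reaches from its median); it is the correction's spread that the margin measures: how accurate the reaction energy is at this level is another matter. This step by the coarser rule: 9.5 kcal/mol, against 9.0 kcal/mol from the calculation, a gap of 0.5 kcal/mol, inside that rule's margin of 2.0 kcal/mol. The class's rule yields 24.6 kcal/mol less 15.7 kcal/mol, that is 8.9 kcal/mol, and leaves 0.1 kcal/mol to the computed 9.0 kcal/mol: inside the class's margin of 0.8 kcal/mol; the nearer estimate is the class's. With the geometries unchanged, a better level, ωB97M-V/def2-TZVP, gives this step an electronic reaction energy of +16.1 kcal/mol.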